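The bonds to be made and broken go by the atom labels of the reaction as drawn: `FC(F)(F)[C:2]#[N+:8][O-:1].FC(F)(F)/[N:7]=[CH:3]/c1ccccc1>>FC(F)(F)[C:2]1=[N:8][O:1][C@H:3](c2ccccc2)[N:7]1C(F)(F)F`. As drawn, from left to right, this step is a 1,3-dipolar cycloaddition of a nitrile oxide to an imine.

Two new bonds have to be made, C2-N7 and O1-C3, and the drawing shows none that breaks outright. The nitrile oxide `[O-:1][N+:8]#[C:2]C(F)(F)F` offers a chain of three reacting atoms: C2, N8 and O1. C2 carries a trifluoromethyl group and is joined to N8 by a triple bond. N8 bears the formal positive charge, and O1, at the end of the chain, bears the formal negative charge. The imine `FC(F)(F)/[N:7]=[CH:3]/c1ccccc1` offers two reacting atoms, N7 and C3, joined by a double bond. N7 carries a second trifluoromethyl group, and C3 carries one hydrogen and an unsubstituted phenyl ring.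

The carbon end of the chain, C2, bonds to the imine nitrogen, N7. The oxygen end, O1, bonds to the imine carbon, C3. The triple bond C2-N8 becomes a double bond, and N7-C3 drops to a single bond. Between O1 and N8 the drawing has a single bond on each side of the arrow, and both formal charges are gone on the right.

The two new bonds close the product `FC(F)(F)[C:2]1=[N:8][O:1][C@H:3](c2ccccc2)[N:7]1C(F)(F)F` into a ring of five atoms, running C2, N8, O1, C3, N7. In that ring C2 keeps its trifluoromethyl group and N7 has three single bonds, one of them to its own trifluoromethyl group. C3 is now a saturated carbon bearing O1, N7, its hydrogen and the phenyl ring, and it is drawn with one configuration.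

Counted from the separated molecules; in this class two molecules meet at the saddle point; all at B3LYP-D3(BJ)/def2-SVP in the gas phase, the geometries and harmonic frequencies too. Zero-point energy is what a molecule's vibrations keep at absolute zero; a barrier takes in its change from starting point to saddle point. In electronic energy 6.3 kcal/mol, with zero-point energy 6.6 kcal/mol: this reaction's correction comes to +0.3 kcal/mol. 57 reactions counted for the class: a median correction of +0.8 kcal/mol, four in five between +0.5 kcal/mol and +1.4 kcal/mol. Adding 0.8 kcal/mol to the electronic barrier of each of these reactions gave the one with zero-point energy to within 0.6 kcal/mol in at least four cases in five: the margin to keep. Here: 6.3 kcal/mol plus 0.8 kcal/mol makes 7.1 kcal/mol, against 6.6 kcal/mol computed: 0.5 kcal/mol apart, inside the margin.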